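The question: for the step `C[C@@H:2]1[CH:9]=[C:7](c2cccc([N+](=O)[O-])c2)[CH2:4][S:6]1(=O)=O>>C/[CH:2]=[CH:9]/[C:7](c1cccc([N+](=O)[O-])c1)=[CH2:4].O=[S:6]=O`, which bonds change, what does the transition state look like, and how high is the barrier?

In the drawn ring of five atoms, S6 carries two oxygens and is bonded to both C2 and C4. C2 bears a methyl group and one hydrogen, while C4 is a plain methylene. C7 carries the nitrophenyl group, C9 carries one hydrogen, and C9 and C7 share the ring double bond.

The step drawn here, read from left to right, is a cheletropic loss of sulfur dioxide from a 3-sulfolene to a diene.

Read off the drawing, C2-S6 and C4-S6 break, and S6 leaves with its two oxygens as sulfur dioxide. C2-C9 rises to a double bond, C7-C4 rises to a double bond, and C9-C7 drops to a single bond.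

From the structures the forecaster expected both carbon-sulfur bonds to lengthen in one concerted event. The methyl group on C2 should stabilise developing radical or partial positive character at that carbon. The forecaster reasoned that C2-S6 would be the weaker bond, and it expected C2-S6 to be further along than C4-S6 at the transition state. The forecaster reasoned that breaking strong carbon-sulfur bonds would cost energy, and it expected the gain in conjugation and the release of a small gas molecule to help.

Now the geometry, beginning at the reactant, where the calculation has a C2-S6 distance of 1.85 Å at the reactant end of the path and a C4-S6 distance of 1.84 Å. The optimised saddle point has 2.48 Å for C2-S6 and 2.10 Å for C4-S6 at the transition state. The forecast of 2.45 Å for C2-S6 is 0.03 Å shorter than the calculated value and counts as a hit. On the methylene side, the forecast of 2.30 Å for C4-S6 is 0.20 Å longer than the calculated value. This saddle point carries a single imaginary frequency of 229i cm-1. Of the stretching of the two breaking bonds in the imaginary mode, C2-S6 makes up 44%.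

In what comes next, charges are IAO charges and bond orders are Wiberg bond orders in the IAO basis, at B3LYP-D3(BJ)/def2-SVP. How far has each breaking bond come? The optimised structure has C2-S6 with a bond order of 0.27 at the transition state and C4-S6 with a bond order of 0.48. C2-S6 has made 63% of its change in bond order, and C4-S6 has made 39% of its change in bond order. The blind forecast that C2-S6 would be further along than C4-S6 at the transition state holds: C2-S6 is further along than C4-S6 at the transition state. In the carbon frame the same structure shows C2-C9 with a bond order of 1.40 at the transition state, C7-C4 with a bond order of 1.26 and C9-C7 with a bond order of 1.45. What does the sulfur atom carry on the way? The calculation sets S6 with a charge of 1.91 e at the reactant end of the path beside S6 with a charge of 1.52 e at the transition state.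

Where between the two ends does this structure lie? On average the two breaking bonds stand at 51% of their change in bond order, and the saddle point is central. The path runs in one stage.

How high is the climb from the reactant? Barriers are counted from the minimum at the reactant end of the path; unless something else is named they are given in free energy (harmonic, 1 M), in the gas phase, at ωB97M-V/def2-TZVP//B3LYP-D3(BJ)/def2-SVP. With the saddle point and the minima on both sides kept as optimised at B3LYP-D3(BJ)/def2-SVP, the barrier in free energy (harmonic, 1 M) above the minimum at the reactant end of the path in the gas phase comes to 16.6 kcal/mol at B3LYP-D3(BJ)/def2-SVP, 18.5 kcal/mol at B3LYP/6-31G(d), 27.8 kcal/mol at M06-2X/def2-TZVP, 29.1 kcal/mol at ωB97X-D/def2-TZVP and 29.5 kcal/mol at ωB97M-V/def2-TZVP. The blind forecast of 33.0 kcal/mol for the barrier in free energy (harmonic, 1 M) above the minimum at the reactant end of the path at ωB97M-V/def2-TZVP//B3LYP-D3(BJ)/def2-SVP in the gas phase lies 3.5 kcal/mol over the calculated value.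

Where does the step end? The calculation closes it with a 7.4 kcal/mol reaction energy in free energy (harmonic, 1 M) between the minima at the two ends of the path at ωB97M-V/def2-TZVP//B3LYP-D3(BJ)/def2-SVP in the gas phase.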